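The forecaster could see the structures of the step, the bonds that change, the level and the medium, and it could see no number of the calculation. The step as drawn is `CCC[N-:2]/[N+:4](C)=[N:8]/C.FC(F)(F)[C:1]#[CH:3]>>CCC[N:2]1[N:4](C)[N:8](C)[C:1](C(F)(F)F)=[CH:3]1`. As drawn, from left to right, this step is a 1,3-dipolar cycloaddition of an azimine to an alkyne. Partner A is `CCC[N-:2]/[N+:4](C)=[N:8]/C`, which bears N2, N4 and N8, and partner B is `[CH:3]#[C:1]C(F)(F)F`, which bears C1 and C3.

What do the drawings show? Partner A is a chain of three nitrogens. N2 carries a propyl group and the formal negative charge, N4 carries a methyl group and the formal positive charge, and N8 carries a methyl group and is double-bonded to N4. In partner B, C1 bears the trifluoromethyl group, C3 bears a hydrogen, and a triple bond joins the two carbons. The drawn product holds a five-membered ring. Two bonds form, N8-C1 and N2-C3. In the product every nitrogen-nitrogen link is drawn single, and C1 and C3 share a double bond.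

How high should the climb be? The forecaster reasoned that the alkyne must bend both substituents out of line. That bending was expected to cost distortion energy and to raise the barrier. It reasoned that the polarity match between the partners should lower the barrier again, and it guessed a figure from that balance.

Where should the saddle point lie along the path? The forecaster judged the step clearly exothermic, and it concluded that the transition state should come early.

Which of the new bonds should be shorter there? The forecaster reasoned that the occupied orbital of the dipole would donate into the empty orbital of the alkyne. It expected N2-C3 to be more advanced than N8-C1 and the trifluoromethyl end to lag. Both forming bonds were expected to be long, and N8-C1 was expected to be the longer of the two.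

How many stages has the path? The path runs in one stage.

Then the height of the climb. Energies are given in electronic energy at ωB97M-V/def2-TZVP//B3LYP-D3(BJ)/def2-SVP in the gas phase, unless something else is named, and a barrier is counted from the separated molecules. The calculation first offers a 7.0 kcal/mol barrier in electronic energy above the separated molecules at B3LYP-D3(BJ)/def2-SVP in the gas phase. Next stands a 12.0 kcal/mol barrier in electronic energy above the separated molecules at ωB97M-V/def2-TZVP//B3LYP-D3(BJ)/def2-SVP in the gas phase. The blind forecast of 13.0 kcal/mol for the barrier in electronic energy above the separated molecules at ωB97M-V/def2-TZVP//B3LYP-D3(BJ)/def2-SVP in the gas phase was 1.0 kcal/mol too high, which counts as a hit. At the far end of the step stands a -60.2 kcal/mol reaction energy in electronic energy between the separate, relaxed molecules of the two sides at ωB97M-V/def2-TZVP//B3LYP-D3(BJ)/def2-SVP in the gas phase.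

What does the saddle point cost each partner? The electronic distortion energy of partner A at B3LYP-D3(BJ)/def2-SVP in the gas phase, 16.2 kcal/mol, is larger than that of partner B, 11.7 kcal/mol. Against this stands an electronic interaction energy of -21.0 kcal/mol between the two distorted partners at the transition state at B3LYP-D3(BJ)/def2-SVP in the gas phase.

Orbital energies come next. Partner A brings the HOMO of partner A at -5.5 eV at B3LYP-D3(BJ)/def2-SVP and the LUMO of partner A at -0.6 eV at B3LYP-D3(BJ)/def2-SVP. Partner B brings the HOMO of partner B at -8.9 eV at B3LYP-D3(BJ)/def2-SVP and the LUMO of partner B at -0.3 eV at B3LYP-D3(BJ)/def2-SVP. Which pairing lies closer? The gap from the HOMO of partner A to the LUMO of partner B at B3LYP-D3(BJ)/def2-SVP, 5.2 eV, is smaller than the gap from the HOMO of partner B to the LUMO of partner A at B3LYP-D3(BJ)/def2-SVP, 8.3 eV.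

Now the geometry of the saddle point, one new bond at a time. The optimised structure has N8-C1 measuring 2.19 Å at the transition state. The forecast of 2.45 Å for N8-C1 was 0.26 Å too long. The second new bond appears with N2-C3 measuring 2.13 Å. The forecast of 2.15 Å for N2-C3 was 0.02 Å too long, which counts as a hit. Side by side, N2-C3 at the transition state, 2.13 Å, is shorter than N8-C1, 2.19 Å. Beside these stand N8-C1 measuring 1.40 Å at the product end of the path and N2-C3 measuring 1.43 Å.

Two further measures come in here. By bond order is meant the Wiberg bond order in the IAO basis, by charge the IAO charge, at B3LYP-D3(BJ)/def2-SVP. How much charge has crossed at the saddle point? Partner A has given up 0.15 e of charge at the transition state, and partner B has taken up 0.15 e of charge at the transition state.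

The last question is how far the bonds have come. The bond order of N8-C1 at the transition state, 0.31, and that of N2-C3, 0.35, are about the same. Around these stand an N8-N4 bond order of 1.32 at the transition state, a C1-C3 bond order of 2.46 and an N2-N4 bond order of 1.31. N8-C1 has covered 28% of the way to its product bond order. For the other new bond, N2-C3 has covered 33% of the way to its product bond order. The two forming bonds have made 31% of their change in bond order on average. The blind forecast that the transition state would be early holds: the transition state is early.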